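`C[S:3][O:1][C:2]1([C:5]#[C:4]c2c(F)c(F)c(F)c(F)c2F)CCC1`

How high is the barrier of this step, given that one saddle point can be quoted as several correct numbers? In the reactant, C2 belongs to a cyclobutane ring and carries both O1 and the alkyne carbon C5. O1 is bonded to S3, which carries a methyl group, and the other alkyne carbon, C4, carries a pentafluorophenyl group. The step as drawn is `C[S:3][O:1][C:2]1([C:5]#[C:4]c2c(F)c(F)c(F)c(F)c2F)CCC1>>C[S@@:3](=[O:1])[C:4](c1c(F)c(F)c(F)c(F)c1F)=[C:5]=[C:2]1CCC1`. The step drawn here, read from left to right, is a [2,3]-sigmatropic rearrangement of a propargylic sulfenate to an allenyl sulfoxide. C4-S3 forms and C2-O1 breaks, and the reacting atoms form a ring of five atoms at the transition state. In the drawn product, S3 is double-bonded to O1, and C4, C5 and C2 make up the allene.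

The forecaster reasoned that the electronic reorganization would be mild. It judged the carbon-oxygen bond of the sulfenate to be weak. The forecaster argued that the pentafluorophenyl group would welcome attack by sulfur at C4. It mistakenly thought that the cyclobutane ring would press the alkyne and the sulfur arm toward each other, whereas the ring's small internal angle at C2 tends to widen the angle between them. The forecaster concluded that these features should lower the barrier. It reasoned that trading a weak sulfur-oxygen single bond and a carbon-oxygen bond for a strong sulfur-oxygen double bond and a carbon-sulfur bond should run downhill. Against this, the forecaster expected some cost from forming the allene on the cyclobutane ring. The sulfoxide side was still expected to lie below the sulfenate side.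

How high is the saddle point? What follows is electronic energy at ωB97M-V/def2-TZVP on geometries from B3LYP-D3(BJ)/def2-SVP in the gas phase, with each barrier counted from the minimum at the reactant end of the path, wherever nothing else is named. The calculation gives a 24.6 kcal/mol barrier at ωB97M-V/def2-TZVP//B3LYP-D3(BJ)/def2-SVP in the gas phase, in electronic energy, above the minimum at the reactant end of the path. The blind forecast of 16.0 kcal/mol for the barrier in electronic energy above the minimum at the reactant end of the path at ωB97M-V/def2-TZVP//B3LYP-D3(BJ)/def2-SVP in the gas phase turned out 8.6 kcal/mol too low.

Zero-point energy comes next, and the step shows a 23.2 kcal/mol barrier at ωB97M-V/def2-TZVP//B3LYP-D3(BJ)/def2-SVP in the gas phase, in electronic energy with zero-point energy, above the minimum at the reactant end of the path. In enthalpy, the step has a 22.9 kcal/mol barrier at ωB97M-V/def2-TZVP//B3LYP-D3(BJ)/def2-SVP in the gas phase, in enthalpy, above the minimum at the reactant end of the path. The free energy of activation is the free energy of the saddle point minus that of the starting minimum, with enthalpy and entropy both counted at a given temperature. The harmonic treatment brings a 25.8 kcal/mol barrier at ωB97M-V/def2-TZVP//B3LYP-D3(BJ)/def2-SVP in the gas phase, in free energy (harmonic, 1 atm), above the minimum at the reactant end of the path. With the low modes treated after Grimme and a change of standard state, the step shows a 24.5 kcal/mol barrier at ωB97M-V/def2-TZVP//B3LYP-D3(BJ)/def2-SVP in the gas phase, in free energy (low modes after Grimme, 1 M), above the minimum at the reactant end of the path.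

The next question is the level of theory. Level after level on the same structures (the saddle point and the minima on both sides, from B3LYP-D3(BJ)/def2-SVP), the barrier in electronic energy above the minimum at the reactant end of the path in the gas phase reads 23.0 kcal/mol at B3LYP-D3(BJ)/def2-SVP, 21.2 kcal/mol at B3LYP-D3(BJ)/6-31G(d), 23.4 kcal/mol at PBE0-D3(BJ)/def2-SVP, 19.0 kcal/mol at PBE0-D3(BJ)/def2-TZVP and 24.6 kcal/mol at ωB97M-V/def2-TZVP.

Where does the step lead? The step has a reaction energy of 5.0 kcal/mol at ωB97M-V/def2-TZVP//B3LYP-D3(BJ)/def2-SVP in the gas phase, in electronic energy, between the minima at the two ends of the path. The calculation also returns a reaction energy of 12.0 kcal/mol at B3LYP-D3(BJ)/def2-SVP in the gas phase, in electronic energy, between the minima at the two ends of the path. The blind forecast of -19.0 kcal/mol for the reaction energy in electronic energy between the minima at the two ends of the path at ωB97M-V/def2-TZVP//B3LYP-D3(BJ)/def2-SVP in the gas phase turned out 24.0 kcal/mol too low. By experiment this kind of rearrangement runs downhill, even where a calculation makes it uphill: in solution, propargylic sulfenates as a rule turn wholly into the allenyl sulfoxides.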